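`O=[C:1]1C[CH:3]=[C:4](O)[O:6]1`

Question: C1-C3 has to be made and C1-O6 broken in `O=[C:1]1C[CH:3]=[C:4](O)[O:6]1>>O=[C:1]1C[CH:3]1[C:4](O)=[O:6]`; how far, and which way, does the barrier of this step move between two kinds of calculation, and what should be allowed for on a next step of its class?

What changes in this step is this: a carbon-carbon bond forms, a carbon-oxygen bond breaks, a carbon-oxygen single bond becomes a double bond and a carbon-carbon double bond becomes a single bond; the class of this step holds steps that start from one molecule, taken from a public data set and computed anew, that share one pattern of such changes with it. For the class it counts which bonds change and which of them share an atom, nothing else in the molecule; no member has more than 10 non-hydrogen atoms.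

The reactant is a five-membered cyclic ester whose ring runs through C1, a methylene carbon, C3, C4 and O6. C1 is the carbonyl carbon of the ester and is bonded to the ring oxygen O6. C3 bears one hydrogen and is joined to C4 by the ring double bond. C4 carries a hydroxyl group and is also bonded to O6, which links it to C1. The methylene carbon stands between C1 and C3, so these two atoms lie one carbon apart. The new C1-C3 bond forms across that gap, and C1-O6 breaks. C4-O6 rises to a double bond, and C4-C3 drops to a single bond. At the saddle point, the reacting atoms C1, C3, C4 and O6 form a ring of four atoms. The product is a cyclopropanone, with a new three-membered ring of C1, the methylene carbon and C3. C3 now bears a carboxylic acid group, in which O6 is the carbonyl oxygen on C4.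

On geometries from B3LYP-D3(BJ)/def2-SVP throughout: electronic energies in the gas phase, with barriers from the minimum at the reactant end of the path. -0.2 kcal/mol: by so much this step's barrier moves from B3LYP/def2-SVP, 39.6 kcal/mol, to B3LYP-D3(BJ)/def2-SVP, 39.4 kcal/mol. Its class, 82 steps computed alike, has a median of -0.6 kcal/mol for that change, with eight of ten from -1.8 kcal/mol to -0.1 kcal/mol: this step lies inside that span. Here the allowance outweighs the class's median move, -0.6 kcal/mol; for a next step of this class computed alike, add the class's median to its barrier at B3LYP/def2-SVP and allow 1.2 kcal/mol either way for the barrier at B3LYP-D3(BJ)/def2-SVP: eight of ten or more of the counted steps lay inside. With nothing added this step's barriers at B3LYP/def2-SVP and at B3LYP-D3(BJ)/def2-SVP lie 0.2 kcal/mol apart; adding the median gives 39.0 kcal/mol and leaves 0.4 kcal/mol: within the allowance; for this one step adding the median widens the miss. This step is one of the 82 steps counted.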